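`COC[C:4]1=[CH:9][C@H:3](c2ccccc2)[N:8]=[N:5][CH2:1]1`

On the board we have a six-membered ring with a phenyl group on C3, a methoxymethyl group on C4 and two hydrogens on C1. C3 is bound to N8 and C1 to N5, and N8 and N5 share a double bond. On the carbon side, C9 is bound to C3 and shares a double bond with C4.

Here is the step we want to follow: `COC[C:4]1=[CH:9][C@H:3](c2ccccc2)[N:8]=[N:5][CH2:1]1>>COC[C:4](/[CH:9]=[CH:3]\c1ccccc1)=[CH2:1].[N:8]#[N:5]`.

The step drawn here, read from left to right, is a retro-Diels-Alder loss of dinitrogen from a 3,6-dihydropyridazine to a diene.

Reading the drawing, we see C3-N8 and C1-N5 break. C3-C9 and C4-C1 rise to double bonds, C9-C4 drops to a single bond, and N5-N8 leaves as the triple bond of dinitrogen.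

Now for what one would expect from these structures. The forecaster reasoned that a thermally allowed six-electron cycloreversion should pass over one transition state in a single stage, with no intermediate. The forecaster argued that C3-N8 should be the weaker bond because the phenyl group would take up the developing charge or radical character at C3. C3-N8 should therefore stretch first and C1-N5 should trail, since C1 would offer only its hydrogens. The triple bond of free dinitrogen should supply a large driving force, and the forecaster concluded that the transition state would come early. The forecaster thought a cyclic azo ring should give up dinitrogen over a moderate barrier for a pericyclic step. The phenyl group at C3 should lower that barrier somewhat.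

We turn to the calculation. What follows is electronic energy at B3LYP-D3(BJ)/def2-SVP in the gas phase wherever nothing else is named, with each barrier counted from the minimum at the reactant end of the path. By bond order is meant the Wiberg bond order in the IAO basis, by charge the IAO charge.

The two bonds to watch are C3-N8 and C1-N5. 25% into the stretch of the path in which the bonds change, the electronic energy at B3LYP-D3(BJ)/def2-SVP in the gas phase stands at 8.6 kcal/mol above the minimum at the reactant end of the path; C3-N8 is 1.89 Å long (bond order 0.58), C1-N5 is 1.69 Å long (0.72).

Where does the transition state lie? The transition state comes at 29% of the stretch of the path in which the bonds change. The blind forecast that the transition state would be early holds: judged by how far the bond changes have come, the transition state is early.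

The calculation gives a barrier of 8.9 kcal/mol in electronic energy above the minimum at the reactant end of the path at B3LYP-D3(BJ)/def2-SVP in the gas phase. Beside it stands a barrier of 13.2 kcal/mol in electronic energy above the minimum at the reactant end of the path at ωB97M-V/def2-TZVP//B3LYP-D3(BJ)/def2-SVP in the gas phase. On the height: the blind forecast of 32.0 kcal/mol for the barrier in electronic energy above the minimum at the reactant end of the path at B3LYP-D3(BJ)/def2-SVP in the gas phase lies 23.1 kcal/mol over the calculated value.

Do C3-N8 and C1-N5 change together or one after the other? C3-N8 reaches half of its change at 33% of the stretch of the path in which the bonds change, and C1-N5 reaches half of its change at 41% of that stretch. The blind forecast that C3-N8 would change before C1-N5 along the path has the numbers leaning in its favour: they put C3-N8 ahead, though not by enough on every measure for a firm call.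

Past the saddle point we return to C3-N8 and C1-N5. 73% into the stretch of the path in which the bonds change, the electronic energy at B3LYP-D3(BJ)/def2-SVP in the gas phase stands at 10.4 kcal/mol below the minimum at the reactant end of the path; C3-N8 is 2.31 Å long (bond order 0.11), C1-N5 is 2.22 Å long (0.14).

The point at 73% of that stretch is not the path's end: its energy stands 22.9 kcal/mol above the minimum at the product end of the path. For the whole step, the calculation finds a reaction energy of -33.3 kcal/mol in electronic energy between the minima at the two ends of the path at B3LYP-D3(BJ)/def2-SVP in the gas phase.

The blind forecast that the path would run in one stage holds: the path has a single stage.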